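Which bonds have to be made and broken, and between which labelled atoms, in `C[C:1](=[CH2:6])[CH-:3][N+:4](c1ccc(Br)cc1)=[CH2:2]>>C[C:1]1=[CH:3][N:4](c2ccc(Br)cc2)[CH2:2][CH2:6]1`?

As drawn, from left to right, this step is a 1,5-electrocyclisation of a C-vinyl azomethine ylide.

What are the two molecules? The reactant, `[CH2:6]=[C:1](C)[CH-:3][N+:4](=[CH2:2])c1ccc(Br)cc1`, is an open chain with formal charges on two atoms: N4 is positive and C3 is negative. The product, `CC1=CN(c2ccc(Br)cc2)CC1`, is a neutral dihydropyrrole, a ring of five atoms.

Which bond is new on the product side? C2-C6 forms. It joins the two methylene ends of the reactant, C2 on the nitrogen side and C6 on the carbon side, and it closes the ring.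

Which bonds are gone? As drawn, no pair of atoms comes apart. The change lies in the double bonds: N4-C2 drops to a single bond, and C1-C6 drops to a single bond. C3-C1 rises to a double bond, the one double bond of the new ring.

What sits at the reacting atoms? C2 and C6 each carry two hydrogens, and C3 carries one. C1 bears the methyl group. N4 bears the bromophenyl group, whose bromine stands para to the nitrogen.

Geometries, harmonic frequencies and energies are all computed at B3LYP-D3(BJ)/def2-SVP in the gas phase; in this class one molecule becomes another; both reaction energies are taken between the reactant and the product, each at its lowest located minimum, the reactant side's energy being taken off the product side's. This step's reaction energy: -46.3 kcal/mol in electronic energy, -44.2 kcal/mol with zero-point energy; the correction is +2.1 kcal/mol. Every vibration keeps some energy even at absolute zero, its zero-point energy; the number of molecules stays the same, so no free motion is traded for vibration: the correction comes from vibrations that have grown stiffer or softer. Over all 14,077 computed steps in which one molecule becomes another, whatever their class, none larger than 26 non-hydrogen atoms, the median correction is 0.0 kcal/mol, four in five from -0.9 kcal/mol to +1.8 kcal/mol; without a class to go by, the estimate is the electronic reaction energy itself, give or take 1.8 kcal/mol. For the 124 steps counted in this class alone the correction has a median of +2.1 kcal/mol and spans +1.8 kcal/mol to +2.5 kcal/mol in four cases of five; this step's own correction lies inside that range. The reaction energy with zero-point energy of a further step of this class is estimated by its electronic reaction energy plus 2.1 kcal/mol, the margin being 0.4 kcal/mol (how far that range reaches from its median); such a margin covers the correction alone and says nothing of how accurate either reaction energy is. Here the rule by the count of molecules leaves -46.3 kcal/mol as it stands, and the calculation gives -44.2 kcal/mol: a gap of 2.1 kcal/mol, outside that rule's margin of 1.8 kcal/mol. With the class's median, -46.3 kcal/mol plus 2.1 kcal/mol, the estimate for this step, -44.2 kcal/mol, meets the computed value to the tenth; the nearer estimate is the class's.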